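`CO[C:9]1=[N:6][C@H:3](c2ccc(C)cc2)[CH2:4]1`

Two groups stand on the reacting atoms as drawn: a methoxy group on C9 and a para-tolyl group on C3. C3 also carries one hydrogen and is drawn with a defined configuration. C4 is a methylene carbon with two hydrogens, and N6 has C9 and C3 as its neighbours and carries nothing further. The step as drawn is `CO[C:9]1=[N:6][C@H:3](c2ccc(C)cc2)[CH2:4]1>>CO[C:9](/[N:6]=[CH:3]\c1ccc(C)cc1)=[CH2:4]`. The step drawn here, read from left to right, is a four-electron ring opening of a 1-azetine.

The reactant `CO[C:9]1=[N:6][C@H:3](c2ccc(C)cc2)[CH2:4]1` is a four-membered ring made up of C9, N6, C3 and C4. It holds one double bond, the one joining C9 and N6, and its other three bonds are single: N6-C3, C4-C3 and C4-C9. The product `[CH2:4]=[C:9](/[N:6]=[CH:3]\c1ccc(C)cc1)OC` is an open chain of the same four atoms, running from C4 through C9 and N6 to C3. It has a double bond at each end of that chain and a single bond in the middle. Both molecules are neutral as drawn, and the product is an isomer of the reactant.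

The account of the step is short when taken bond by bond. C4-C3 breaks, and it is the one connection between atoms that disappears; no new pair of atoms becomes bonded. C4-C9 rises to a double bond. N6-C3 rises to a double bond. C9-N6 drops to a single bond.

Atom by atom, the drawings say the same thing. C9 keeps its three partners, namely the methoxy oxygen, N6 and C4. N6 keeps C9 and C3. C3 keeps its hydrogen and the para-tolyl group, and it ends as a doubly bonded carbon at one end of the chain. C4 keeps its two hydrogens and ends as the methylene carbon at the other end, doubly bonded to C9, which still bears the methoxy group.

The drawings fix the bonding at the two ends of the step. The path of this step was followed from its saddle point down to both of those ends. How far has C4-C3 come at the saddle point, and where does that place this step among others of its class?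

At B3LYP-D3(BJ)/def2-SVP in the gas phase: electronic energies, counted from the minimum at the reactant end of the path; a bond's progress is the share made of its change in Wiberg bond order between the path's two ends. The step has a barrier of 36.3 kcal/mol and a reaction energy of +3.8 kcal/mol. At the saddle point C4-C3 measures 2.23 Å (bond order 0.49). At the saddle point the breaking bond has come 51% of its way; its class, 284 steps computed alike, has a median of 46%, with eight of ten from 44% to 50%: this step lies at the upper edge of that span, within a point of its end. These steps split at their median reaction energy, -6.2 kcal/mol: the more downhill half has its saddle points at a median of 45%, the other half at 47%: in this class the bonds have come less far at the saddle points of the more downhill steps; this step is of the less downhill half. From class to class: of the 87 classes computed alike, the third whose median reaction energies are the most downhill (-107.9 kcal/mol to -31.5 kcal/mol) has its classes' saddle points at a median of 27%, the middle third 39%, the third at the uphill end (-9.5 kcal/mol to +39.7 kcal/mol) 51%; this step's class, at -6.2 kcal/mol, is of the last third; for related steps textbooks know this direction, the more downhill the earlier the saddle point, as the Hammond postulate. Eight of ten or more of the steps of this step's class keep within 4 points of its median; allow for as much on a next step of the class; less far the more downhill that next step is.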